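The phenoxy member: `c1ccc(O/[CH:9]=[CH:4]/[O:5][CH2:1][C:8]#[CH:3])cc1>>c1ccc(O[C@@H:9]([CH:3]=[C:8]=[CH2:1])[CH:4]=[O:5])cc1`. The tert-butyl member: `CC(C)(C)/[CH:9]=[CH:4]/[O:5][CH2:1][C:8]#[CH:3]>>CC(C)(C)[C@H:9]([CH:3]=[C:8]=[CH2:1])[CH:4]=[O:5]`. Each of the two reactions drawn here, read from left to right, is a propargyl Claisen-type [3,3]-sigmatropic rearrangement to an allene.

Both reactions share one reacting framework: a propargyl vinyl ether in which O5 joins the propargyl methylene carbon C1 to the vinyl carbon C4. C1 is bonded to C8, and C8 to the terminal alkyne carbon C3; C4 is double-bonded to C9. These six atoms, C9, C4, O5, C1, C8 and C3, form the ring of the transition state. In both members the bond C9-C3 forms and the bond O5-C1 breaks, in the same step. C4-O5 rises to a double bond, C9-C4 drops to a single bond, C1-C8 rises to a double bond, and the triple bond C8-C3 becomes a double bond. The one group changed is the substituent on C9, an atom that gains a bond: in the phenoxy member C9 carries a phenoxy group through its oxygen atom, and in the tert-butyl member it carries a tert-butyl group through its quaternary carbon. The products are aldehydes with C4 as the carbonyl carbon and O5 as its oxygen. In each, C9 bears one hydrogen, the varied group, C4 and C3, and C3 starts the allene that ends in the methylene carbon C1.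

The numbers compared are electronic energies in the gas phase; a barrier means, for both members, the height above the reactant at its lowest located minimum; no lower barrier is named where the two lie within 1.0 kcal/mol; one set of geometries, from B3LYP-D3(BJ)/def2-SVP, serves both levels. At B3LYP-D3(BJ)/def2-SVP the barrier is 24.0 kcal/mol for the phenoxy member and 28.0 kcal/mol for the tert-butyl member: the phenoxy member has the lower one, by 4.0 kcal/mol. At B3LYP-D3(BJ)/def2-TZVP one finds a barrier of 22.5 kcal/mol for the phenoxy member and of 27.0 kcal/mol for the tert-butyl member: the phenoxy member has the lower one, by 4.5 kcal/mol. With the change of level the phenoxy member's barrier moves by -1.5 kcal/mol and the tert-butyl member's by -1.0 kcal/mol; the tert-butyl member's barrier less the phenoxy member's makes a gap of +4.0 kcal/mol before the change and of +4.5 kcal/mol after, a move of 0.5 kcal/mol. Across 79 counted pairs of 54 reactions in this class, barriers move by 1.2 kcal/mol in the median, gaps by 0.3 kcal/mol, each taken without its sign; in eight of ten pairs the gap moves by 0.4 kcal/mol at most; of the 64 pairs whose gap is called at B3LYP-D3(BJ)/def2-SVP, the order is kept at B3LYP-D3(BJ)/def2-TZVP by 64, turned round by none and too close to call for none; this pair is one of those counted. When a further pair of the class is taken up, carry the gap over from B3LYP-D3(BJ)/def2-SVP to B3LYP-D3(BJ)/def2-TZVP unchanged and allow 0.4 kcal/mol, which covers eight cases of ten; the barriers themselves move at least twice as far: 1.2 kcal/mol in the median against 0.3 kcal/mol; none of these numbers says how accurate either level is. Worked on this pair: a move of 0.5 kcal/mol, beyond the 0.4 kcal/mol that eight of ten keep; the pair's order holds: the phenoxy member has the lower barrier at B3LYP-D3(BJ)/def2-SVP and at B3LYP-D3(BJ)/def2-TZVP.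

How often such an estimate holds was counted on some computed cases of the class; for further cases it may hold less often.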